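`c1ccc([C:6]2=[CH:5][C:9](=[O:1])[C:4](=[O:2])[O:7]2)c(C2OCCO2)c1>>c1ccc([C:6]([CH:5]=[C:9]=[O:1])=[O:7])c(C2OCCO2)c1.[C-:4]#[O+:2]`

`N#Cc1cccc(-c2ccccc2[C:6]2=[CH:5][C:9](=[O:1])[C:4](=[O:2])[O:7]2)c1>>N#Cc1cccc(-c2ccccc2[C:6]([CH:5]=[C:9]=[O:1])=[O:7])c1.[C-:4]#[O+:2]`

Taken from left to right as drawn, the one reaction is a loss of carbon monoxide from a furan-2,3-dione to an alpha-oxoketene and so is the other.

The one change between the two structures is a single group on the benzene ring: the 1,3-dioxolan-2-yl member carries a 1,3-dioxolan-2-yl group there, the 3-cyanophenyl member a 3-cyanophenyl group. On the left-hand side of each reaction stands one molecule, a benzene ring bearing a five-membered furan-2,3-dione ring. On the right-hand side stand two molecules, an alpha-oxoketene and carbon monoxide. The bond changes are the same in both members. Two bonds of the furan-2,3-dione ring break, O7-C4 and C4-C9; the ring is open on the right-hand side, and C4 with O2 has left as carbon monoxide. No bond joins two atoms on the right-hand side that were unconnected on the left. O7-C6 rises to a double bond, and C5-C6 drops to a single bond. C9-C5 rises to a double bond, which gives the ketene its carbon-carbon double bond. C4-O2 is a double bond on the left and a triple bond on the right. The benzene ring is joined to C6 on both sides. The changed group stands on the neighbouring carbon of that benzene ring, on both sides: on no atom whose bonds change, next to none of them, but further off. In the 3-cyanophenyl member, the cyano group stands on the second benzene ring, meta to the link between the two rings.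

Both reaction energies are defined alike: the difference between the separate, relaxed molecules of the two sides, with the left-hand side subtracted; at neither level is a structure relaxed again: reactants and products stand as optimised at B3LYP-D3(BJ)/def2-SVP; two reaction energies within 1.0 kcal/mol of each other are too close to call; otherwise the more negative one is named as the lower; gas phase and electronic energy are common to the four reaction energies.

For the reaction energy at M06-2X/def2-TZVP the calculation returns 14.9 kcal/mol for the 1,3-dioxolan-2-yl member and 13.7 kcal/mol for the 3-cyanophenyl member: the 3-cyanophenyl member is lower in reaction energy by 1.2 kcal/mol.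

Taken at ωB97M-V/def2-TZVP, the reaction energy is 14.4 kcal/mol in the 1,3-dioxolan-2-yl member's case and 13.2 kcal/mol in the 3-cyanophenyl member's; the two differ by 1.2 kcal/mol, with the 3-cyanophenyl member the lower.

Run the 3-cyanophenyl member's reaction forwards and the 1,3-dioxolan-2-yl member's backwards, on paper: the energy of that exchange is the 3-cyanophenyl member's reaction energy less the 1,3-dioxolan-2-yl member's.

The step from M06-2X/def2-TZVP to ωB97M-V/def2-TZVP changes the reaction energy of the 1,3-dioxolan-2-yl member by -0.5 kcal/mol and that of the 3-cyanophenyl member by -0.5 kcal/mol; the difference is -1.2 kcal/mol both times: unchanged to the tenth.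

For 345 pairs from 238 reactions of the class, the median sizes are 0.6 kcal/mol for the shift of a reaction energy and 0.2 kcal/mol for the change of a difference; in eight pairs out of ten the change stays at 0.7 kcal/mol or less; a lower member can be named at M06-2X/def2-TZVP in 197 pairs: at ωB97M-V/def2-TZVP the same member is lower in 184, the other in none, and the call is too close in 13; this pair is part of that count.

If a further pair from the class is to be judged, the difference at M06-2X/def2-TZVP is kept as the estimate at ωB97M-V/def2-TZVP, with 0.7 kcal/mol either way covering eight cases out of ten; in 184 of the 197 ranked pairs the lower member stays the same; for a single reaction energy the median shift is 0.6 kcal/mol, two times the difference's 0.2 kcal/mol or more; whether either level is right in itself, these counts do not say.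

The rule holds exactly here: the difference is the same to the tenth at both settings; and the 3-cyanophenyl member keeps the lower reaction energy from M06-2X/def2-TZVP to ωB97M-V/def2-TZVP.

How often such an estimate holds was counted on some computed cases of the class; for further cases it may hold less often.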